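`O=[CH:1][CH2:3][CH2:5]/[CH:7]=N\O`

Note to self on this one. The reacting atoms make up a chain of four carbons: C1, C3, C5, C7. C1 is an aldehyde carbon, with a double bond to oxygen and one hydrogen. C7, at the other end, is the carbon of an oxime group, with one hydrogen and a double bond to nitrogen, and that nitrogen bears a hydroxyl group. Between these two ends stand C3 and C5, two methylene groups with nothing on them but their hydrogens. The reaction as drawn: `O=[CH:1][CH2:3][CH2:5]/[CH:7]=N\O>>[CH2:3]=[CH2:5].O=[CH:1]/[CH:7]=N\O`. A class means here the same pattern of bonds that form, break or change their order, between the same elements; its members are steps of two public data sets, computed anew.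

One open-chain molecule, `O=[CH:1][CH2:3][CH2:5]/[CH:7]=N\O`, with no ring as drawn, gives two molecules, `[CH2:3]=[CH2:5]` and `O=[CH:1]/[CH:7]=N\O`. C3-C1 breaks and C5-C7 breaks, and these are the two links that tie the methylene pair to the aldehyde end and the oxime end. C1-C7 forms, a new carbon-carbon bond that joins the aldehyde carbon directly to the oxime carbon. C3-C5 rises to a double bond, which makes ethene out of the two methylene groups. At the saddle point the reacting atoms form a ring of four atoms. No hydrogen changes its carbon as drawn: C1 and C7 keep one each, C3 and C5 keep two each. The carbon-oxygen double bond on C1, the carbon-nitrogen double bond on C7 and the hydroxyl group on nitrogen are drawn the same on both sides of the arrow.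

Electronic energies in the gas phase, barriers from the minimum at the reactant end of the path; both levels on geometries from B3LYP-D3(BJ)/def2-SVP. The barrier of this step: 83.6 kcal/mol at M06-2X/def2-TZVP; 84.5 kcal/mol at ωB97M-V/def2-TZVP; the move, +0.9 kcal/mol. That move has a median of +0.6 kcal/mol in its class (413 steps computed alike) and runs from -0.9 kcal/mol to +1.7 kcal/mol in eight of ten: this step lies inside that span. The barrier at M06-2X/def2-TZVP with the class's median added came within 1.5 kcal/mol of the barrier at ωB97M-V/def2-TZVP in eight of ten or more of these steps: allow for as much on a next step of the class. For this step the sum is 84.2 kcal/mol and the barrier at ωB97M-V/def2-TZVP 84.5 kcal/mol: 0.3 kcal/mol apart, within the allowance; without the median added the miss is 0.9 kcal/mol; this step is itself among the 413 steps counted.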